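The groups at the reacting atoms can be read off the reaction as drawn: `COC(=O)C[C:7]#[N+:1][S-:6].c1csc([CH:2]=[CH2:9])c1>>COC(=O)C[C:7]1=[N:1][S:6][CH2:9][C@H:2]1c1cccs1`. The step drawn here, read from left to right, is a 1,3-dipolar cycloaddition of a nitrile sulfide to an alkene. The nitrile sulfide `COC(=O)C[C:7]#[N+:1][S-:6]` holds a chain of three reacting atoms: C7, N1 and S6. C7 is triple-bonded to N1, N1 bears a formal positive charge, and S6, the terminal atom, bears a formal negative charge and is bonded to N1 alone. The other neighbour of C7 is a methylene carbon, and that carbon carries a methyl ester group. The ester group is therefore separated from C7 by one atom. The alkene `c1csc([CH:2]=[CH2:9])c1` is a vinyl group on a thiophene ring. C2 is its internal carbon: it bears one hydrogen and is bonded to the ring carbon next to the thiophene sulfur. C9 is its terminal carbon, a methylene end with two hydrogens. The two ends of the chain pair with the two ends of the alkene. C7-C2 forms between the carbon end of the chain and the thiophene-bearing carbon, and S6-C9 forms between the sulfur end and the methylene end. C2-C9 drops to a single bond. C7-N1 is a triple bond in the drawn reactant and a double bond in the drawn product. What is new in `COC(=O)C[C:7]1=[N:1][S:6][CH2:9][C@H:2]1c1cccs1` is a five-membered ring of one sulfur, one nitrogen and three carbons, with no formal charges. C2 now bears the thiophene ring and one hydrogen and is a stereocentre, drawn as a single configuration. C7 keeps the methylene carbon with its ester group.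

Counted from the complex of the two partners: electronic energies, gas phase, geometries from B3LYP-D3(BJ)/def2-SVP throughout. Counted from the separated molecules this step's barrier at B3LYP-D3(BJ)/def2-SVP is negative, -0.3 kcal/mol: the two first bind to a complex 11.7 kcal/mol below them, and the saddle point still lies below where they started; so the barriers here count from that complex. The depth of the complex is no sharp number here: in a double-zeta basis close partners borrow each other's basis functions, and that lowers both the complex and the transition state by a few kcal/mol against the separated molecules. At B3LYP-D3(BJ)/def2-SVP this step's barrier is 11.4 kcal/mol, at B3LYP-D3(BJ)/def2-TZVP 12.4 kcal/mol: a move by +1.0 kcal/mol. Eight of ten of the 667 steps of its class computed alike show a move between +0.1 kcal/mol and +1.1 kcal/mol, with a median of +0.7 kcal/mol: this step lies inside that span. In eight of ten or more of these steps the class's median, added to the barrier at B3LYP-D3(BJ)/def2-SVP, gave the barrier at B3LYP-D3(BJ)/def2-TZVP to within 0.6 kcal/mol: on a next step of the class computed alike allow for that much. On this step itself 11.4 kcal/mol with the median added gives 12.1 kcal/mol, 0.3 kcal/mol from the 12.4 kcal/mol at B3LYP-D3(BJ)/def2-TZVP: within that allowance; with nothing added the two barriers lie 1.0 kcal/mol apart; this step is itself among the 667 steps counted.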